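`O=c1o[cH:6][cH:5][cH:2][c:1]1C(F)(F)F.FC(F)(F)[C:7]#[CH:4]>>O=C1O[C@@H:6]2[CH:5]=[CH:2][C@@:1]1(C(F)(F)F)[C:7](C(F)(F)F)=[CH:4]2`

`O=c1o[cH:6][cH:5][cH:2][c:1]1C(F)(F)F.c1csc([C:7]#[CH:4])c1>>O=C1O[C@H:6]2[CH:5]=[CH:2][C@:1]1(C(F)(F)F)[C:7](c1cccs1)=[CH:4]2`

Read from left to right, both reactions drawn here are of one class: each is a Diels-Alder reaction of a 2-pyrone with an alkyne.

One change separates the two drawings: the group on C7. The trifluoromethyl member has a trifluoromethyl group there, and the 2-thienyl member has a 2-thienyl group, joined to C7 through the ring carbon next to sulfur. That thienyl ring is a five-membered ring with one sulfur atom. The alkyne in each member is terminal: C7 bears the varied group and C4 bears hydrogen.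

The other partner is the same molecule in both members, a pyrone with a trifluoromethyl group of its own. Its ring is six-membered and holds one oxygen and a carbonyl group. Going round from the carbonyl carbon: ring oxygen, C6, C5, C2, C1, and back to the carbonyl carbon. C1 bears the pyrone's trifluoromethyl group, and C6 bears hydrogen. The diene runs C1, C2, C5, C6.

In both reactions, two bonds form, C1-C7 and C6-C4, and nothing breaks as drawn. C7-C4 is a triple bond in the alkyne and a double bond in the product. C1-C2 drops to a single bond, C5-C6 drops to a single bond, and C2-C5 rises to a double bond.

The varied group sits directly on a reacting atom: C7 is the alkyne carbon that bonds to C1.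

Each product is a bridged bicycle with C1 and C6 as bridgeheads. Three bridges of two atoms each link them: the carbonyl carbon with the ring oxygen, C2-C5, and C7-C4.

Which barrier is the lower is said only for gaps over 1.0 kcal/mol; for either member a barrier is the height above the separated molecules; the geometries come from B3LYP-D3(BJ)/def2-SVP for both levels; electronic energy and the gas phase apply to every barrier here.

At B3LYP/def2-SVP the barrier is 28.4 kcal/mol for the trifluoromethyl member and 24.3 kcal/mol for the 2-thienyl member; the gap is 4.1 kcal/mol, and the lower barrier is the 2-thienyl member's.

At B3LYP-D3(BJ)/def2-SVP the calculation gives 19.2 kcal/mol for the trifluoromethyl member and 14.1 kcal/mol for the 2-thienyl member; between the two lies a gap of 5.1 kcal/mol, the 2-thienyl member being the lower.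

Going from B3LYP/def2-SVP to B3LYP-D3(BJ)/def2-SVP, the barrier of the trifluoromethyl member moves by -9.2 kcal/mol, that of the 2-thienyl member by -10.2 kcal/mol; the 2-thienyl member's barrier less the trifluoromethyl member's makes a gap of -4.1 kcal/mol before the change and of -5.1 kcal/mol after, a move of 1.0 kcal/mol.

Across 550 counted pairs of 320 reactions in this class, barriers move by 9.2 kcal/mol in the median, gaps by 1.0 kcal/mol, each taken without its sign; in eight of ten pairs the gap moves by 2.0 kcal/mol at most; 342 of the pairs have a gap that is called at B3LYP/def2-SVP: at B3LYP-D3(BJ)/def2-SVP the order is kept in 246 of these, turned round in 6 and too close to call in 90; this pair is one of those counted.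

When a further pair of the class is taken up, the gap at B3LYP/def2-SVP stands for the gap at B3LYP-D3(BJ)/def2-SVP, give or take 2.0 kcal/mol in eight cases of ten; the barriers themselves move at least twice as far: 9.2 kcal/mol in the median against 1.0 kcal/mol; what is counted is what the change of level does to a pair's gap, not the error of either level.

The gap of this pair moves by 1.0 kcal/mol, which lies within the 2.0 kcal/mol that covers eight cases of ten; the order of the two holds, with the 2-thienyl member the lower at B3LYP/def2-SVP as at B3LYP-D3(BJ)/def2-SVP.

How often such an estimate holds was counted on some computed cases of the class; for further cases it may hold less often.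

B3LYP-D3(BJ)/def2-SVP puts the barriers too low: on the same geometries ωB97M-V/def2-TZVP gives 24.4 kcal/mol for the trifluoromethyl member and 24.0 kcal/mol for the 2-thienyl member. By those values the two barriers are too close to rank.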